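What barrier and what lengths of the forming bonds at the transition state belong to the step `c1(C)nc(sc1)-c1nc2nc(c(C[CH:5]=[CH2:4])c(n2c1)C)OC.C1CCCCC1[C:9]#[N+:2][O-:7]>>[O:7]1[N:2]=[C:9]([CH2:4][C@@H:5]1Cc1c(nc2nc(cn2c1C)-c1nc(cs1)C)OC)C1CCCCC1`?

The forecaster reasoned that the alkene should behave much like a simple monosubstituted olefin, because a methylene group would keep the heteroaromatic ring out of conjugation with it. In the drawn structures C4 is the terminal carbon of the alkene, C5 carries the methylene group, and C9 is bonded to N2, which is bonded to O7. In the product, C4-C9 and C5-O7 are the new bonds. The forecaster was given the structures, the changing bonds, the method and the questions, but no number.

The ring was thought to act only as a mildly electron-modifying alkyl-type substituent. The cyclohexyl group on C9 was expected to add little to the electronic demand. The forecaster judged that nitrile oxides would be reactive partners for simple alkenes, with moderate barriers. It reasoned that the nitrile oxide could lie on the large fused ring system in the reactants, and that this attraction would be partly lost at the alkene. That loss should raise the barrier above the moderate value of a simple alkene.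

For the lengths, the forecaster reasoned that C4-C9 would be the shorter forming bond at the saddle point, because the terminal carbon C4 would be unhindered and C9 would have the larger orbital coefficient. The forecaster expected C5-O7 to be the longer one, since C5 would be substituted and could carry slight positive character. It thought that bonds to oxygen would stay long at such transition states.

The reaction is a cycloaddition of a nitrile oxide to a terminal alkene.

Behind both geometries and energies stands a neural network potential, OrbMol v2. The potential approximates ωB97M-V with def2-TZVPD. A small network taught on related steps at the potential's target DFT level corrected geometries and energies alike.

Barriers are counted from the two partners' complex, as gas-phase electronic energy.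

Now the height of the step. The step carries a barrier of 28.0 kcal/mol. The blind guess of 16.0 kcal/mol for the barrier proved 12.0 kcal/mol too low. The step also comes with a -35.4 kcal/mol reaction energy from one end of the path to the other. The start is one located arrangement of the partners, in one conformer, which need not be the lowest.

GFN2-xTB supplied both the charges and the Wiberg bond orders. At the saddle point the two new bonds show a bond order of 0.26 for C4-C9 at the saddle point and a bond order of 0.20 for C5-O7. Beside them stand a bond order of 1.69 for C4-C5, a bond order of 2.11 for C9-N2 and a bond order of 1.36 for N2-O7.

Now the lengths. For the carbon-carbon bond, the product has C4-C9 measuring 1.51 Å at the path's product end, and the saddle point has a C4-C9 separation of 2.20 Å at the saddle. The guess of 2.24 Å for C4-C9 proved 0.04 Å too long. For the carbon-oxygen bond, the product has C5-O7 at 1.44 Å at the path's end, and the saddle point has C5-O7 at 2.25 Å at the transition state. The forecast of 2.38 Å for C5-O7 lay 0.13 Å too long.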